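What did the forecaster have in front of it, and what was hidden? It had the drawn reactant `C[CH:8]1[O:3]N[C:7](=O)[CH:5]1C`, the two products `C/[CH:8]=[CH:5]\C` and `O=[C:7]1N[O:3]1`, and the list of bonds that change. It had no length, no bond order and no energy from any calculation.

The drawings alone say this. The reactant is a five-membered ring in which C8 is bonded to O3 and to C5, and C5 is bonded to the carbonyl carbon C7. C5-C7 breaks, C8-O3 breaks, and C7-O3 forms, so a three-membered ring is left beside an alkene. C8 and C5 each carry a methyl group and stay joined.

From there the forecaster reasoned toward a height. It reasoned that the small ring being made would be costly and that nothing in the reactant would stabilise the separating fragments. The methyl groups were expected to give only weak help to the developing alkene, and the nitrogen lone pair was thought to gain next to nothing. The forecaster concluded that the step should cost much energy and that the barrier should be high. The forecaster inferred that the transition state would lie late, with both breaking bonds stretched and the new bond partly made. The forecaster argued that C5-C7 should be the more advanced of the two cleavages because it stands next to the carbonyl group. It reasoned that C8-O3 would be the weaker bond from the start and so would need a shorter stretch.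

What has to be known to test this? The geometry comes before anything else. How long is the carbon-carbon bond next to the carbonyl group? In the optimised structures there is a C5-C7 distance of 1.53 Å at the reactant end of the path, and then a C5-C7 distance of 1.81 Å at the transition state. On this bond, the forecast of 2.20 Å for C5-C7 came out 0.39 Å too long.

And the carbon-oxygen bond that opens? The calculation has a C8-O3 distance of 1.45 Å at the reactant end of the path and a C8-O3 distance of 2.23 Å at the transition state. The forecast of 2.00 Å for C8-O3 came out 0.23 Å too short.

Lengths of different kinds of bond are awkward to set side by side, and a common measure is needed. A word on that measure: the charges are IAO charges and the bond orders are of Wiberg's kind, in the IAO basis, at B3LYP-D3(BJ)/def2-SVP. By it, C5-C7 has covered 42% of the way to its product bond order at the transition state, while C8-O3 has covered 82% of the way to its product bond order. The forecast that C5-C7 would be the more advanced of the two cleavages does not hold. For the closing bond, C7-O3 has covered 61% of the way to its product bond order. How do the two cleavages stand against each other along the way? The computed path says that along the path C8-O3 changes before C5-C7. Over all of them, the three forming and breaking bonds have made 62% of their change in bond order on average at the transition state. Where then does the saddle point lie between the two ends? Here the blind forecast that the transition state would be late holds: this is a late transition state.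

The remaining question is how high the climb is, and that needs a convention: barriers are counted from the minimum at the reactant end of the path; unless something else is named they are given in electronic energy, in the gas phase, at ωB97M-V/def2-TZVP//B3LYP-D3(BJ)/def2-SVP. The end points are separated by a reaction energy of 46.2 kcal/mol in electronic energy between the minima at the two ends of the path at ωB97M-V/def2-TZVP//B3LYP-D3(BJ)/def2-SVP in the gas phase. The saddle point itself stands for an 82.3 kcal/mol barrier in electronic energy above the minimum at the reactant end of the path at ωB97M-V/def2-TZVP//B3LYP-D3(BJ)/def2-SVP in the gas phase. As to the height, the blind forecast of 55.0 kcal/mol for the barrier in electronic energy above the minimum at the reactant end of the path at ωB97M-V/def2-TZVP//B3LYP-D3(BJ)/def2-SVP in the gas phase came out 27.3 kcal/mol too low.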